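Which bonds have to be made here, and which broken? In `O=C(C(F)(F)F)/[CH:3]=[S+:5]/[O-:1].CC(=O)OCC[C:8]#[CH:2]>>CC(=O)OCC[C:8]1=[CH:2][O:1][S:5][C@H:3]1C(=O)C(F)(F)F`, C3-C8 and O1-C2 are the two new bonds, and no pair of bonded atoms comes apart. What happens to the rest of the framework? You can read that off the drawing. C3 starts doubly bonded to S5, and C3-S5 drops to a single bond. C8 and C2 start as the two carbons of a triple bond, and in the product a double bond joins them. O1 and S5 remain bonded. C3 keeps its carbonyl group with the trifluoromethyl group on it, and C8 keeps the chain that ends in the ester group. Now count the new ring in the product: C3, C8, C2, O1 and S5, five atoms.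

The step drawn here, read from left to right, is a 1,3-dipolar cycloaddition of a sulfine (a thiocarbonyl oxide) to an alkyne. This sulfine has two forms, and this step starts from the one with the larger group on carbon across from the oxygen; its barrier and reaction energy count from that form alone.

Where do the energies come from? The saddle point of this step and the minima on both sides were optimised at B3LYP-D3(BJ)/def2-SVP in the gas phase, and every other level here is a single point on those structures. Unless something else is named, barriers are counted from the separated molecules and given in electronic energy, in the gas phase, at B3LYP-D3(BJ)/def2-SVP. Two questions are open. What does a change of level do to the barrier on these structures? And how high is the barrier at each level?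

Start with the shifts, one basis set after another. From B3LYP-D3(BJ)/def2-SVP to B3LYP-D3(BJ)/6-31G(d)//B3LYP-D3(BJ)/def2-SVP the barrier, counted from the separated molecules, moves by 0.1 kcal/mol: the two values count as about the same; both barriers are in electronic energy in the gas phase. And the last level? From B3LYP-D3(BJ)/def2-SVP to B3LYP-D3(BJ)/def2-TZVP//B3LYP-D3(BJ)/def2-SVP the barrier, counted from the separated molecules, rises by 9.8 kcal/mol; both barriers are in electronic energy in the gas phase.

You have the shifts, so what are the barriers themselves? One set of structures, the saddle point and the minima on both sides as optimised at B3LYP-D3(BJ)/def2-SVP, gives a barrier in electronic energy above the separated molecules in the gas phase of 10.8 kcal/mol at B3LYP-D3(BJ)/def2-SVP, 10.7 kcal/mol at B3LYP-D3(BJ)/6-31G(d) and 20.6 kcal/mol at B3LYP-D3(BJ)/def2-TZVP.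

What about the far end of the step, the product ring against the two starting molecules? The calculation gives a reaction energy of -66.1 kcal/mol in electronic energy between the separate, relaxed molecules of the two sides at B3LYP-D3(BJ)/def2-SVP in the gas phase. For the next level you get a reaction energy of -64.5 kcal/mol in electronic energy between the separate, relaxed molecules of the two sides at B3LYP-D3(BJ)/6-31G(d)//B3LYP-D3(BJ)/def2-SVP in the gas phase. The last level comes out with a reaction energy of -46.4 kcal/mol in electronic energy between the separate, relaxed molecules of the two sides at B3LYP-D3(BJ)/def2-TZVP//B3LYP-D3(BJ)/def2-SVP in the gas phase.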